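How far along its path does the saddle point of this step lie, and where does that stand among steps of its kind?

Begin with what the drawing offers, the groups on and next to the reacting atoms in `FC(F)[C:8]#[N+:6][S-:7].C1COC([C:3]#[N:4])O1>>FC(F)[c:8]1[n:6][s:7][c:3](C2OCCO2)[n:4]1`. Two molecules stand on the left. One of them, `FC(F)[C:8]#[N+:6][S-:7]`, has C8, N6 and S7 in a row. C8 bears a difluoromethyl group, a carbon with two fluorines and one hydrogen. N6 has only its two neighbours C8 and S7, and it carries the formal plus charge. S7 is the bare end of the row, with the formal minus charge and no group on it. The other molecule, `[N:4]#[C:3]C1OCCO1`, has a cyano group made of C3 and N4. N4 is a bare end as well, and C3 is bonded to a ring carbon. That ring has five members, three carbons and two oxygens, and the carbon bearing the cyano group stands between the two oxygens. Two oxygens thus sit two bonds away from C3.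

As drawn, from left to right, this step is a 1,3-dipolar cycloaddition of a nitrile sulfide to a nitrile.

Now follow the atoms from left to right. Two bonds form. C8-N4 joins the carbon bearing the difluoromethyl group to the bare nitrogen of the cyano group. S7-C3 joins the sulfur end to the cyano carbon, the one attached to the oxygen ring. Both of them form in the same step. C8-N6 and N4-C3 are each drawn triple on the left and stand as ring bonds on the right. Read the new ring in `FC(F)[c:8]1[n:6][s:7][c:3](C2OCCO2)[n:4]1` by its atoms: C8, N6, S7, C3, N4 and back to C8. N4 stands between the two carbons, and N6 and S7 are bonded to each other on the opposite side. The difluoromethyl group stays on C8, and the oxygen ring stays on C3. The new ring has five members, and the product as drawn has two five-membered rings joined by a single bond. The formal charges of the left side are absent from the product as drawn. That is the whole change to keep in view: two new bonds between the ends of two molecules, with the groups carried along on the two carbons.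

Counted from the complex of the two partners, the energies are electronic, at B3LYP-D3(BJ)/def2-SVP in the gas phase; how far a bond has come is measured by the share made of its change in Wiberg bond order from end to end of the path. 11.6 kcal/mol is the barrier, -48.5 kcal/mol the reaction energy. At the saddle point C8-N4 measures 2.15 Å (bond order 0.24) and S7-C3 measures 2.62 Å (bond order 0.24). The 55 steps of its class, computed alike, have a median of 20% for how far the two forming bonds have come at the saddle point, and eight of ten lie between 17% and 22%; here it is 19% on the mean: this step lies inside that span. These steps split at their median reaction energy, -51.7 kcal/mol: the more downhill half has its saddle points at a median of 18%, the other half at 21%: in this class the bonds have come less far at the saddle points of the more downhill steps; this step is of the less downhill half. Over 154 classes computed alike the classes' saddle points lie at a median of 26% in the most downhill third of the classes, by their median reaction energies (-108.0 kcal/mol to -35.0 kcal/mol), of 39% in the middle third and of 51% in the third at the uphill end (-10.0 kcal/mol to +38.3 kcal/mol); this step's class, at -51.7 kcal/mol, stands in the first third; for related steps textbooks know this direction, the more downhill the earlier the saddle point, as the Hammond postulate. On a next step of this step's class allow for 3 points to either side of the class's median: eight of ten or more of its steps lie within that; less far the more downhill that next step is.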